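The forecaster thought first of the weak spot in the molecule, the bond from carbon to sulfur. The step as drawn is `O=[S@:1]1[CH2:8][C:9](c2ccncc2)=[CH:2][CH2:5][O:3]1>>O=[S:1]=[O:3].c1cc([C:9](=[CH2:8])[CH:2]=[CH2:5])ccn1`. The starting material `O=[S@:1]1[CH2:8][C:9](c2ccncc2)=[CH:2][CH2:5][O:3]1` is a six-membered ring made of S1, C8, C9, C2, C5 and O3. S1 carries an extra oxygen outside the ring, so the sulfur has one oxygen in the ring and one on the outside. C8 is a methylene group between S1 and C9, and C5 is a methylene group between C2 and O3. The one double bond of the ring joins C9 and C2, and C9 also bears the pyridine ring.

Read across the arrow, the ring is gone. C8-S1 and C5-O3 are the two bonds that break. C8-C9 and C2-C5 each rise to a double bond, C9-C2 drops to a single bond and O3-S1 rises to a double bond. What leaves is `O=[S:1]=[O:3]`, made of S1, O3 and the outer oxygen. What stays is the diene `[CH2:5]=[CH:2][C:9](=[CH2:8])c1ccncc1`, a chain of four carbons from C8 through C9 and C2 to C5, with the pyridine ring still on C9. The pyridine ring's own bonds are drawn alike on both sides. As drawn, from left to right, this step is a retro-hetero-Diels-Alder loss of sulfur dioxide from a sultine to a diene.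

The forecaster reasoned that the carbon-sulfur bond would be weak and easy to polarize. It reasoned that sulfur dioxide would be a very stable fragment to leave. The forecaster expected a loss of this kind to be moderately easy. The diene on the other side should gain from conjugation with the pyridine ring, and that should lower the barrier somewhat. The forecaster judged the barrier from these points. The long and soft C8-S1 bond should be stretched well past its normal length at the transition state. The forecaster expected the shorter and stiffer C5-O3 bond to stretch only moderately. The forecaster pictured a central transition state, since the bonding changes should be partly developed on both sides.

Now for the energies: the level is ωB97M-V/def2-TZVP//B3LYP-D3(BJ)/def2-SVP in the gas phase and the energies are given in electronic energy, unless something else is named; a barrier is counted from the reactant at its lowest located minimum. This step's numbers are for its exo transition state, which lies above the endo one. The step as drawn comes with a 9.9 kcal/mol reaction energy in electronic energy between the separate, relaxed molecules of the two sides at ωB97M-V/def2-TZVP//B3LYP-D3(BJ)/def2-SVP in the gas phase. The climb to the saddle point comes out as a 25.9 kcal/mol barrier in electronic energy above the reactant at its lowest located minimum at ωB97M-V/def2-TZVP//B3LYP-D3(BJ)/def2-SVP in the gas phase. The blind forecast of 27.0 kcal/mol for the barrier in electronic energy above the reactant at its lowest located minimum at ωB97M-V/def2-TZVP//B3LYP-D3(BJ)/def2-SVP in the gas phase was 1.1 kcal/mol too high, which counts as a hit.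

How long are the two breaking bonds at that point? Along the path the calculation has C8-S1 measuring 1.90 Å at the reactant end of the path and C8-S1 measuring 2.28 Å at the transition state. The forecast of 2.45 Å for C8-S1 was 0.17 Å too long. For the carbon-oxygen link the path shows C5-O3 measuring 1.45 Å at the reactant end of the path and C5-O3 measuring 1.99 Å at the transition state. The forecast of 2.05 Å for C5-O3 was 0.06 Å too long, which counts as a hit.

Next comes the bookkeeping of charge and bonding: bond orders are Wiberg bond orders in the IAO basis and charges are IAO charges, at B3LYP-D3(BJ)/def2-SVP. The ring oxygen has a charge of -0.56 e on O3 at the reactant end of the path and a charge of -0.67 e on O3 at the transition state. The sulfur has a charge of 1.24 e on S1 at the reactant end of the path and a charge of 1.27 e on S1 at the transition state. The methylene carbon on sulfur has a charge of -0.41 e on C8 at the reactant end of the path and a charge of -0.36 e on C8 at the transition state. The methylene carbon on oxygen has a charge of -0.07 e on C5 at the reactant end of the path and a charge of -0.12 e on C5 at the transition state.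

At the saddle point the carbon chain stands with a C8-C9 bond order of 1.36, a C2-C5 bond order of 1.44 and a C9-C2 bond order of 1.38. The link from O3 to S1 comes in with an O3-S1 bond order of 1.13. For the two breaking bonds, the bond order of C8-S1 at the transition state, 0.42, and that of C5-O3, 0.38, are about the same. C8-S1 has covered 51% of the way to its product bond order at the transition state, and C5-O3 has covered 59% of the way to its product bond order. The two breaking bonds have made 55% of their change in bond order on average, alongside a synchronicity of 0.92 at the transition state. Along the path the bonds change in one stage. The blind forecast that the transition state would be central holds: the saddle point is central.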